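What can be trusted before any energy is named? The drawing: `Br/[CH:9]=[CH:3]/[CH:5]=[CH2:1].CN(C)C(=O)C[CH:4]=[O:7]>>CN(C)C(=O)C[C@H:4]1[C@H:9](Br)[CH:3]=[CH:5][CH2:1][O:7]1`. Look first at what sits on the reacting atoms. Bromine sits on C9, one end of the four-carbon chain, and C1 at the other end is a bare methylene end. In the second molecule, C4 carries the aldehyde oxygen O7 and one hydrogen, and a methylene next to C4 links it to the dimethylamide group.

Which bonds must change? C9-C4 forms and C1-O7 forms, and a six-membered ring containing oxygen closes in the product, with the bromine still on C9. C3-C5 rises to a double bond. C9-C3 drops to a single bond, C5-C1 drops to a single bond and C4-O7 drops to a single bond. The step drawn here, read from left to right, is a hetero-Diels-Alder reaction of a diene with a heterodienophile.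

Where was the saddle point found? The saddle point and the minima on both sides were optimised at B3LYP-D3(BJ)/def2-SVP, and each other level is a single point on those structures. At the saddle point the reacting atoms form a ring of six atoms, and the shape is exo. A barrier is a barrier at some level, so a careful reader asks which one. One convention comes before any number: unless the sentence names something else, read every energy as electronic energy at B3LYP-D3(BJ)/def2-SVP in the gas phase and every barrier as measured from the separated molecules.

What does B3LYP/6-31G(d) do to this barrier? From B3LYP-D3(BJ)/def2-SVP to B3LYP/6-31G(d)//B3LYP-D3(BJ)/def2-SVP the barrier, counted from the separated molecules, rises by 10.2 kcal/mol; both barriers are in electronic energy in the gas phase. And what does PBE0-D3(BJ)/def2-TZVP do? From B3LYP-D3(BJ)/def2-SVP to PBE0-D3(BJ)/def2-TZVP//B3LYP-D3(BJ)/def2-SVP the barrier, counted from the separated molecules, rises by 2.9 kcal/mol; both barriers are in electronic energy in the gas phase. Those are differences only, so what are the barriers themselves? Level after level on the same structures (the saddle point and the minima on both sides, from B3LYP-D3(BJ)/def2-SVP), the barrier in electronic energy above the separated molecules in the gas phase reads 15.6 kcal/mol at B3LYP-D3(BJ)/def2-SVP, 25.8 kcal/mol at B3LYP/6-31G(d) and 18.5 kcal/mol at PBE0-D3(BJ)/def2-TZVP.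

Where does the product lie against the reactants? The calculation arrives at a reaction energy of -27.9 kcal/mol between the separate, relaxed molecules of the two sides, in electronic energy at B3LYP-D3(BJ)/def2-SVP in the gas phase. Next comes a reaction energy of -17.9 kcal/mol between the separate, relaxed molecules of the two sides, in electronic energy at B3LYP/6-31G(d)//B3LYP-D3(BJ)/def2-SVP in the gas phase. The last of the three is a reaction energy of -30.3 kcal/mol between the separate, relaxed molecules of the two sides, in electronic energy at PBE0-D3(BJ)/def2-TZVP//B3LYP-D3(BJ)/def2-SVP in the gas phase.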